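`c1ccc(O[C@@H:8]([CH2:7][CH:4]=[CH2:6])[CH:5]=[CH2:9])cc1>>c1ccc(O/[CH:8]=[CH:5]\[CH2:9][CH2:6][CH:4]=[CH2:7])cc1`

`CNC(=O)[C@H:8]([CH2:7][CH:4]=[CH2:6])[CH:5]=[CH2:9]>>CNC(=O)/[CH:8]=[CH:5]\[CH2:9][CH2:6][CH:4]=[CH2:7]`

The two reactions shown share their class: either one, taken from left to right as drawn, is a Cope rearrangement.

Both reactions share the same six carbons, labelled alike: on the left-hand side they form the open chain C6, C4, C7, C8, C5, C9. The drawn bond changes are the same in both too. On the left-hand side of each reaction, the chain carries two end double bonds, C6-C4 and C5-C9, and C8 bears a hydrogen and the one group that differs. The right-hand side of each is again a single open molecule, with its chain in the order C7, C4, C6, C9, C5, C8. C6-C9 is a new bond, joining two methylene ends. C7-C8 is lost. C4-C7 rises to a double bond. C8-C5 rises to a double bond. C6-C4 drops to a single bond. C5-C9 drops to a single bond.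

The phenoxy member has a benzene ring joined through oxygen to C8. The methylcarbamoyl member has on C8 a carbonyl carbon that also bears a nitrogen with a methyl group. On the left-hand side, this group sits directly on C8, the atom that gives up its bond to C7. On the right-hand side, it sits on the same atom, now one end of the C8-C5 double bond.

Neither the level nor the medium changes: each number is a reaction energy at B3LYP-D3(BJ)/def2-SVP in the gas phase; the same structures, optimised at B3LYP-D3(BJ)/def2-SVP, are used for both kinds of energy, and the harmonic frequencies come from that level; which member has the lower, that is the more negative, reaction energy is said only for differences above 1.0 kcal/mol; for both members the reaction energy is taken between the reactant and the product, each at its lowest located minimum, right-hand side less left-hand side; the zero-point-corrected energy of a molecule is its electronic energy together with what its harmonic vibrations hold at absolute zero.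

In electronic energy, -3.9 kcal/mol is computed as the reaction energy of the phenoxy member, -1.9 kcal/mol as that of the methylcarbamoyl member; the difference comes to 2.0 kcal/mol, and the lower value belongs to the phenoxy member.

The phenoxy member has a reaction energy of -3.4 kcal/mol in the zero-point-corrected energy, the methylcarbamoyl member one of -1.6 kcal/mol; the difference comes to 1.8 kcal/mol, and the lower value belongs to the phenoxy member.

The difference, the methylcarbamoyl member's reaction energy less the phenoxy member's, is what a formal exchange would cost or give: the methylcarbamoyl member's reaction forwards together with the phenoxy member's backwards.

On going from electronic energy to the zero-point-corrected energy the reaction energy of the phenoxy member shifts by +0.5 kcal/mol, the one of the methylcarbamoyl member by +0.3 kcal/mol; the difference was +2.0 kcal/mol and becomes +1.8 kcal/mol: a change of 0.2 kcal/mol.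

For this class the count runs over 218 pairs, which draw on 172 reactions: one reaction energy shifts by 0.4 kcal/mol and a pair's difference by 0.2 kcal/mol (median sizes); in eight pairs out of ten the difference changes by 0.4 kcal/mol at most; for the 157 pairs that can be ranked in electronic energy, the ranking in the zero-point-corrected energy is the same in 149, reversed in none and too close to call in 8; this pair is part of that count.

In the case of one more pair from this class, take the difference as it stands in electronic energy and use that value in the zero-point-corrected energy: eight pairs out of ten stay within 0.4 kcal/mol; of the 157 ranked pairs the ranking survives in 149; one reaction energy alone shifts by 0.4 kcal/mol in the median, at least double the 0.2 kcal/mol of a difference; the 0.4 kcal/mol reflects how the differences scatter, not how accurate the harmonic treatment is.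

This pair's own difference changes by 0.2 kcal/mol between the two settings, within the rule's 0.4 kcal/mol; the ranking is the same both times: the phenoxy member lies lower in electronic energy and in the zero-point-corrected energy.

How often such an estimate holds was counted on some computed cases of the class; for further cases it may hold less often.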